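What can the drawing alone tell us? Take `C/[CH:1]=[CH:5]/[CH2:7][O:4]/[CH:8]=[CH:6]/c1ccc(O)cc1`. O4 links two chains, through C7 on one side and C8 on the other. C7 is joined to C5, C5 is double-bonded to C1, and C1 carries a methyl group. C8 is double-bonded to C6, and C6 carries a 4-hydroxyphenyl group. The partner `C/[CH:1]=[CH:5]/[CH2:7][O:4]/[CH:8]=[CH:6]/C1CC1` carries a cyclopropyl group on C6, with every other atom as drawn. The reaction as drawn is `C/[CH:1]=[CH:5]/[CH2:7][O:4]/[CH:8]=[CH:6]/c1ccc(O)cc1>>C[C@@H:1]([CH:5]=[CH2:7])[C@H:6](c1ccc(O)cc1)[CH:8]=[O:4]`. C6-C1 forms and O4-C7 breaks. The group that varies therefore sits directly on an atom that gains a bond.

What should such a group do to the barrier? The forecaster reasoned that conjugation of the 4-hydroxyphenyl ring with the double bond between C8 and C6 would stabilise the reactant. It expected this conjugation to be partly given up as C6 pyramidalised. The forecaster argued that the ring would delocalise the partial radical and charge character at C6 very effectively in the transition state. The forecaster judged that this gain would outweigh the lost conjugation. The cyclopropyl group was thought to stabilise such a centre less strongly and to be close to neutral for reactant and transition state alike. The forecaster concluded that the 4-hydroxyphenyl member would have the lower barrier and that a gap of a definite size would separate the two.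

The setting, unless another is named: electronic energy, ωB97M-V/def2-TZVP//B3LYP-D3(BJ)/def2-SVP, the gas phase, with a barrier measured from the reactant at its lowest located minimum. Each member's transition state is a boat; the chair paths are not compared here. The blind forecast that the 4-hydroxyphenyl member would have the lower barrier holds: the barrier in electronic energy above the reactant at its lowest located minimum at ωB97M-V/def2-TZVP//B3LYP-D3(BJ)/def2-SVP in the gas phase for the 4-hydroxyphenyl member, 33.9 kcal/mol, is lower than that for the cyclopropyl member, 35.6 kcal/mol. How far apart do the two barriers stand? The barrier in electronic energy above the reactant at its lowest located minimum at ωB97M-V/def2-TZVP//B3LYP-D3(BJ)/def2-SVP in the gas phase of the 4-hydroxyphenyl member lies 1.7 kcal/mol below that of the cyclopropyl member. As to the size of that gap, the blind forecast of 1.5 kcal/mol for the gap by which the 4-hydroxyphenyl member would lie below the other, both barriers taken in electronic energy above the reactant at its lowest located minimum at ωB97M-V/def2-TZVP//B3LYP-D3(BJ)/def2-SVP in the gas phase, came out 0.2 kcal/mol too small, which counts as a hit.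

What has to be known next is what happens at each saddle point. One definition comes in here: by bond order is meant the Wiberg bond order in the IAO basis, at B3LYP-D3(BJ)/def2-SVP. The bond to ask about at the start is C6-C1, on the atom that carries the varied group. The next is O4-C7. The two members are about the same in the mean share of their change in bond order that the two forming and breaking bonds have made, the share of its change in bond order that C6-C1 has made and the share of its change in bond order that O4-C7 has made, all at the transition state. Within each member, how do the two bonds stand to each other? At the transition state of the 4-hydroxyphenyl member, C6-C1 is less advanced than O4-C7, and O4-C7 is further along than C6-C1 at the transition state of the cyclopropyl member. How evenly do they change? The synchronicity at the transition state of the cyclopropyl member, 0.58, is larger than that at the transition state of the 4-hydroxyphenyl member, 0.52. Where on the path does the saddle point lie? The transition state is central in both members. And where does the step end? The reaction energy in electronic energy between the reactant and the product, each at its lowest located minimum at ωB97M-V/def2-TZVP//B3LYP-D3(BJ)/def2-SVP in the gas phase for the cyclopropyl member, -15.7 kcal/mol, and that for the 4-hydroxyphenyl member, -14.9 kcal/mol, are about the same. One check remains, at the level of the geometries: the barrier in electronic energy above the reactant at its lowest located minimum at B3LYP-D3(BJ)/def2-SVP in the gas phase for the 4-hydroxyphenyl member, 26.6 kcal/mol, is lower than that for the cyclopropyl member, 28.6 kcal/mol.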